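`CC(C)[N:3]=[N+:8]=[N-:1].C=CC(=O)[CH:2]=[CH2:9]`

I start with the groups. N3 carries the isopropyl group. C2 carries the carbonyl group, and C9 is a bare methylene end. The carbonyl carbon also bears a second vinyl group, which stays untouched. I write the step down: `CC(C)[N:3]=[N+:8]=[N-:1].C=CC(=O)[CH:2]=[CH2:9]>>C=CC(=O)[C@@H:2]1[N:3](C(C)C)[N:8]=[N:1][CH2:9]1`. As drawn, from left to right, this step is a 1,3-dipolar cycloaddition of an azide to an alkene.

I commit to the bond changes now. Two bonds form: N3-C2 and N1-C9. C2-C9 drops to a single bond. N3-N8 drops to a single bond as well. The new ring holds five atoms: C2, N3, N8, N1 and C9.

Before any number, I retell the forecaster's reasoning. The forecaster reasoned that an alkyl azide was an unactivated dipole. It expected the ketone on the alkene to pull the barrier down from where a plain alkene would sit. The forecaster reasoned that one pi bond of the alkene and one pi bond of the azide would become two sigma bonds in a new ring. It expected a clearly negative reaction energy from that change. The lost conjugation between the carbonyl and the reacted vinyl group should offset this only partly.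

Now I need an energy. The setting, unless another is named: electronic energy, ωB97M-V/def2-TZVP//B3LYP-D3(BJ)/def2-SVP, the gas phase, with a barrier measured from the separated molecules. The calculation finds a 16.5 kcal/mol barrier in electronic energy above the separated molecules at ωB97M-V/def2-TZVP//B3LYP-D3(BJ)/def2-SVP in the gas phase. The blind forecast of 17.5 kcal/mol for the barrier in electronic energy above the separated molecules at ωB97M-V/def2-TZVP//B3LYP-D3(BJ)/def2-SVP in the gas phase came out 1.0 kcal/mol too high, which counts as a hit.

Where does the count start? The partners can also meet in a complex, and I take that as a second zero. Counted from the complex of the two partners the barrier in electronic energy at B3LYP-D3(BJ)/def2-SVP in the gas phase is 7.4 kcal/mol higher than counted from the separated molecules. Keep basis-set superposition in mind: with a double-zeta basis, partners that sit close use each other's basis functions, so the complex and the saddle point both come out a few kcal/mol too low relative to the separated molecules. I return to my own setting and keep the complex as the zero. The second count comes out as a 21.8 kcal/mol barrier in electronic energy above the complex of the two partners at ωB97M-V/def2-TZVP//B3LYP-D3(BJ)/def2-SVP in the gas phase.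

Next I hold the structures still and change the level. Keeping the structures of the saddle point and of the minima on both sides as B3LYP-D3(BJ)/def2-SVP gave them, the barrier in electronic energy above the separated molecules in the gas phase is 9.9 kcal/mol at B3LYP-D3(BJ)/def2-SVP, 8.7 kcal/mol at B3LYP-D3(BJ)/6-31G(d), 15.3 kcal/mol at M06-2X/6-311+G(d,p), 12.6 kcal/mol at PBE0-D3(BJ)/def2-TZVP and 16.5 kcal/mol at ωB97M-V/def2-TZVP. I go through the shifts one by one. Set against B3LYP-D3(BJ)/def2-SVP, B3LYP-D3(BJ)/6-31G(d)//B3LYP-D3(BJ)/def2-SVP lowers the barrier, counted from the separated molecules, by 1.2 kcal/mol; both barriers are in electronic energy in the gas phase. The second one: set against B3LYP-D3(BJ)/def2-SVP, M06-2X/6-311+G(d,p)//B3LYP-D3(BJ)/def2-SVP raises the barrier, counted from the separated molecules, by 5.4 kcal/mol; both barriers are in electronic energy in the gas phase. And the third: set against B3LYP-D3(BJ)/def2-SVP, PBE0-D3(BJ)/def2-TZVP//B3LYP-D3(BJ)/def2-SVP raises the barrier, counted from the separated molecules, by 2.7 kcal/mol; both barriers are in electronic energy in the gas phase.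

Last, I ask where the step leads. The step has a reaction energy of -24.5 kcal/mol in electronic energy between the minima at the two ends of the path at ωB97M-V/def2-TZVP//B3LYP-D3(BJ)/def2-SVP in the gas phase. It shows a reaction energy of -19.3 kcal/mol in electronic energy between the minima at the two ends of the path at B3LYP-D3(BJ)/def2-SVP in the gas phase. It ends with a reaction energy of -30.4 kcal/mol in electronic energy between the separate, relaxed molecules of the two sides at ωB97M-V/def2-TZVP//B3LYP-D3(BJ)/def2-SVP in the gas phase. The blind forecast of -27.0 kcal/mol for the reaction energy in electronic energy between the separate, relaxed molecules of the two sides at ωB97M-V/def2-TZVP//B3LYP-D3(BJ)/def2-SVP in the gas phase came out 3.4 kcal/mol too high.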